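`C[C:4](C)=[CH:1][CH:6]=[C:7](N)N`

Three carbons make up the ring that forms here: C4, C1 and C6. In the starting material, `C[C:4](C)=[CH:1][CH:6]=[C:7](N)N`, they lie in a row along an open chain. C4 carries two methyl groups and is drawn with a double bond to C1. C1 is joined by a single bond to C6, and C6 is drawn with a double bond to C7, the carbon that holds the two amino groups. There is no bond between C4 and C6 at this stage.

The product is `C[C:4]1(C)[C@@H:6]([C:7](N)=[NH2+])[CH-:1]1`. Now C4 and C6 are joined, so a cyclopropane has closed, with C1 as its third corner. As drawn, C4-C1 drops to a single bond and C1 is left with a formal negative charge. C7-C6 drops to a single bond as well, one C7-N bond rises to a double bond, and C7 now hangs outside the ring as part of a group drawn with a formal positive charge on one nitrogen. The one new bond is C4-C6, which forms across the chain. No atom leaves and none arrives; the molecule only rearranges its own skeleton.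

What is open for somebody who thinks of making such a ring? How high is the climb from the open chain? Where on the way does the top lie? And how far apart are C4 and C6 at different places along the route?

Two conventions come before any number. For the bonds, bond orders are Wiberg bond orders in the IAO basis and charges are IAO charges. For the energies, what follows is electronic energy at B3LYP-D3(BJ)/def2-SVP in the gas phase wherever nothing else is named, with each barrier counted from the minimum at the reactant end of the path.

The thing to watch is the gap between C4 and C6, the two ends that have to meet. The calculation gives a view close to the start of the bond changes: 26% into the stretch of the path in which the bonds change, the electronic energy at B3LYP-D3(BJ)/def2-SVP in the gas phase stands at 59.2 kcal/mol above the minimum at the reactant end of the path; C4-C6 is 2.10 Å long (bond order 0.16).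

Next comes the question of how the route is built and where its top is. According to the calculation, the path has a single stage. As for the new bond itself, C4-C6 reaches half of its change at 55% of the stretch of the path in which the bonds change. For the summit, the calculation finds that the transition state comes at 75% of that stretch, and judged by how far the bond changes have come, the transition state is late.

How high is that summit? The calculation gives a 68.0 kcal/mol barrier in electronic energy above the minimum at the reactant end of the path at B3LYP-D3(BJ)/def2-SVP in the gas phase. On the same geometries, a second method gives a 65.6 kcal/mol barrier in electronic energy above the minimum at the reactant end of the path at ωB97M-V/def2-TZVP//B3LYP-D3(BJ)/def2-SVP in the gas phase.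

What remains is the far side of the top, where the three-membered ring is all but drawn as in the product. The distance between C4 and C6 is again the thing to look at, and beside it the energy of the molecule at that place. From the calculation, 99% into the stretch of the path in which the bonds change, the electronic energy at B3LYP-D3(BJ)/def2-SVP in the gas phase stands at 67.3 kcal/mol above the minimum at the reactant end of the path; C4-C6 is 1.66 Å long (bond order 0.68).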